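`C1C[N+:3]([O-:5])=[CH:9]C1.CC(C)OC[C:4]#[CH:7]`

Which number is "the barrier" of this step, when one saddle point can be quoted in several kinds of energy?

The ring in which the bonds change holds five atoms, C9, N3, O5, C4 and C7, in the step `C1C[N+:3]([O-:5])=[CH:9]C1.CC(C)OC[C:4]#[CH:7]>>CC(C)OC[C:4]1=[CH:7][C@@H:9]2CCC[N:3]2[O:5]1`. The step drawn here, read from left to right, is a 1,3-dipolar cycloaddition of a nitrone to an alkyne. The nitrone carries N3 and C9 in a ring of five atoms, with O5 on N3, a formal positive charge on N3 and a formal negative charge on O5. The alkyne has a hydrogen on its end carbon C7, and C4 bears a methylene group joined through an ether oxygen to an isopropyl group. Two bonds form: C9-C7 and O5-C4. C9-N3, drawn double in the nitrone, drops to a single bond. C4-C7, drawn triple in the alkyne, is drawn double in the product. The formal charges on N3 and O5 are gone from the drawn product.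

How high does the saddle point stand above the two separated molecules? How far does that figure move from one kind of energy to the next? All the figures below belong to one and the same saddle point.

The answer starts from a convention: unless something else is named, an energy here is an electronic energy at ωB97M-V/def2-TZVP on geometries from B3LYP-D3(BJ)/def2-SVP in the gas phase and a barrier is counted from the separated molecules. On that footing the calculation finds a 10.9 kcal/mol barrier at ωB97M-V/def2-TZVP//B3LYP-D3(BJ)/def2-SVP in the gas phase, in electronic energy, above the separated molecules.

Zero-point energy is the vibrational energy that a molecule retains even in its lowest vibrational state. With this term included, the step has an 11.9 kcal/mol barrier at ωB97M-V/def2-TZVP//B3LYP-D3(BJ)/def2-SVP in the gas phase, in electronic energy with zero-point energy, above the separated molecules. The barrier, counted from the separated molecules, moves by 1.0 kcal/mol when electronic energy with zero-point energy takes the place of electronic energy at B3LYP-D3(BJ)/def2-SVP in the gas phase: the two values count as about the same.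

Enthalpy is the next kind of energy, and the step then has an 11.5 kcal/mol barrier at ωB97M-V/def2-TZVP//B3LYP-D3(BJ)/def2-SVP in the gas phase, in enthalpy, above the separated molecules. The barrier, counted from the separated molecules, moves by 0.6 kcal/mol when enthalpy takes the place of electronic energy at B3LYP-D3(BJ)/def2-SVP in the gas phase: the two values count as about the same.

Free energy comes next, and its harmonic form places the saddle point at a 24.6 kcal/mol barrier at ωB97M-V/def2-TZVP//B3LYP-D3(BJ)/def2-SVP in the gas phase, in free energy (harmonic, 1 atm), above the separated molecules. The barrier, counted from the separated molecules, rises by 13.7 kcal/mol when free energy (harmonic, 1 atm) takes the place of electronic energy at B3LYP-D3(BJ)/def2-SVP in the gas phase.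

The treatment of the low modes is a further choice. Handling them after Grimme gives a 25.4 kcal/mol barrier at ωB97M-V/def2-TZVP//B3LYP-D3(BJ)/def2-SVP in the gas phase, in free energy (low modes after Grimme, 1 atm), above the separated molecules. The barrier, counted from the separated molecules, rises by 14.5 kcal/mol when free energy (low modes after Grimme, 1 atm) takes the place of electronic energy at B3LYP-D3(BJ)/def2-SVP in the gas phase.

The standard state is the next choice. Read at the molar standard state, the harmonic treatment gives a 22.7 kcal/mol barrier at ωB97M-V/def2-TZVP//B3LYP-D3(BJ)/def2-SVP in the gas phase, in free energy (harmonic, 1 M), above the separated molecules, and the Grimme treatment gives a 23.5 kcal/mol barrier at ωB97M-V/def2-TZVP//B3LYP-D3(BJ)/def2-SVP in the gas phase, in free energy (low modes after Grimme, 1 M), above the separated molecules. For the harmonic pair, the barrier, counted from the separated molecules, rises by 11.8 kcal/mol when free energy (harmonic, 1 M) takes the place of electronic energy at B3LYP-D3(BJ)/def2-SVP in the gas phase. For the Grimme pair, the barrier, counted from the separated molecules, rises by 12.6 kcal/mol when free energy (low modes after Grimme, 1 M) takes the place of electronic energy at B3LYP-D3(BJ)/def2-SVP in the gas phase.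

Where does the step lead? The step has a -46.3 kcal/mol reaction energy at ωB97M-V/def2-TZVP//B3LYP-D3(BJ)/def2-SVP in the gas phase, in electronic energy, between the minima at the two ends of the path. The path also has a -43.4 kcal/mol reaction energy at B3LYP-D3(BJ)/def2-SVP in the gas phase, in electronic energy, between the minima at the two ends of the path.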